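Student: Nitrous oxide adds here across a ring alkene that carries an ester group: how high is the barrier of this step, and what should I allow for on a next step of its kind?

Tutor: Let us begin with the groups on the reacting atoms, as drawn in `[N-:1]=[N+:3]=[O:8].COC(=O)[C:5]1=[CH:2]C(=O)C=CC1=O>>COC(=O)[C@:5]12C(=O)C=CC(=O)[C@H:2]1[N:1]=[N:3][O:8]2`. The step drawn here, read from left to right, is a 1,3-dipolar cycloaddition of nitrous oxide to an alkene.

Take the alkene carbons C5 and C2 in turn. C5 bears the methyl ester group, joined through the ester's carbonyl carbon, and it is also bonded to one ketone carbon of the ring; it has no hydrogen. C2 bears one hydrogen and is bonded to the other ketone carbon of the ring. Both alkene carbons belong to a six-membered ring, which also holds those two ketone carbons and a second carbon-carbon double bond. The step leaves that second double bond as drawn, and both ketone groups as well.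

The other molecule, nitrous oxide, is a chain of three atoms: N1 at one end with a formal negative charge, N3 in the centre with a formal positive charge, and O8 at the other end. Double bonds are drawn from N3 to each of its neighbours.

Two bonds form. O8-C5 joins the oxygen end to the carbon with the ester group, and N1-C2 joins the nitrogen end to the carbon with the hydrogen. C5-C2 drops to a single bond, and O8-N3 drops to a single bond.

The product holds a new five-membered ring of C5, C2, N1, N3 and O8, fused to the six-membered ring, with a double bond between N1 and N3 and no formal charges. C5 now bears O8 beside its ester group, and C2 bears N1 beside its hydrogen.

Electronic energies in the gas phase, barriers from the separated molecules; both levels on geometries from B3LYP-D3(BJ)/def2-SVP. The barrier of this step: 26.2 kcal/mol at B3LYP-D3(BJ)/def2-SVP; 31.0 kcal/mol at ωB97M-V/def2-TZVP; the move, +4.8 kcal/mol. For that change the class's median is +4.9 kcal/mol over 75 steps computed alike; eight of ten lie between +3.8 kcal/mol and +5.8 kcal/mol; this step lies inside that span. A next step of this class computed alike: its barrier at B3LYP-D3(BJ)/def2-SVP plus the class's median, give or take 1.1 kcal/mol, is what to expect at ωB97M-V/def2-TZVP: it held in eight of ten or more of these steps. This step's own sum, 31.1 kcal/mol, misses its barrier at ωB97M-V/def2-TZVP by 0.1 kcal/mol: within the allowance.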